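The drawn reactant, `[CH2:3]=[CH:1][C+]([CH:4]=[CH2:8])C(F)F`, has a carbon with a formal positive charge at its centre. Three groups sit on that carbon: a difluoromethyl group and two vinyl groups. One vinyl group runs from C1 to its methylene end C3, the other from C4 to its methylene end C8.

What has to change on the way to `FC(F)C1=[CH:4][CH2:8][CH2:3][CH+:1]1`? The two methylene ends are joined: C3-C8 forms. C3-C1 drops to a single bond, and C4-C8 drops to a single bond. The drawn product has a ring of five carbon atoms. Its formal positive charge stands on C1, and the difluoromethyl group sits on the ring carbon double-bonded to C4.

The saddle point of this ring closure and the minima on both sides were optimised at B3LYP-D3(BJ)/def2-SVP in the gas phase. The other two levels, B3LYP/def2-SVP and ωB97X-D/def2-TZVP, are single points on those geometries. How far does the barrier differ from level to level? How high is it at each one? And what does each level give for the whole step?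

What follows is electronic energy at B3LYP-D3(BJ)/def2-SVP in the gas phase wherever nothing else is named, with each barrier counted from the reactant at its lowest located minimum. Start with the shifts, and among them with the dispersion term. In the calculation, at B3LYP-D3(BJ)/def2-SVP, in electronic energy, the D3(BJ) dispersion term moves the barrier, counted from the reactant at its lowest located minimum, by 0.8 kcal/mol, which counts as about the same.

Next comes ωB97X-D/def2-TZVP, with another functional and another basis set. As computed for this ring closure, going from B3LYP-D3(BJ)/def2-SVP to ωB97X-D/def2-TZVP//B3LYP-D3(BJ)/def2-SVP, in electronic energy in the gas phase, lowers the barrier, counted from the reactant at its lowest located minimum, by 2.4 kcal/mol.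

What, then, is the height of the barrier at each level? In the computed ring closure, with the saddle point and the minima on both sides kept as optimised at B3LYP-D3(BJ)/def2-SVP, the barrier in electronic energy above the reactant at its lowest located minimum in the gas phase comes to 6.1 kcal/mol at B3LYP-D3(BJ)/def2-SVP, 6.9 kcal/mol at B3LYP/def2-SVP and 3.7 kcal/mol at ωB97X-D/def2-TZVP.

There remains the energy of the whole step, from the open cation to the ring. The calculation gives a reaction energy in electronic energy between the separate, relaxed molecules of the two sides at B3LYP-D3(BJ)/def2-SVP in the gas phase that comes to -22.7 kcal/mol. Beside it stands a reaction energy in electronic energy between the separate, relaxed molecules of the two sides at B3LYP/def2-SVP//B3LYP-D3(BJ)/def2-SVP in the gas phase that comes to -22.8 kcal/mol. The third entry is a reaction energy in electronic energy between the separate, relaxed molecules of the two sides at ωB97X-D/def2-TZVP//B3LYP-D3(BJ)/def2-SVP in the gas phase that comes to -28.9 kcal/mol.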